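Read from its structures, the step `C=[C:5]1C[CH:1]1[CH:2]=[C:6]=O>>C=[C:5]1C[CH:1]2[C:6](=O)[CH:2]12` starts from a methylenecyclopropane that carries a ketene group on a ring carbon. The steps of its class are taken from two public data sets and computed anew: those in which the same pattern of bonds between the same elements forms, breaks and changes in order. In the reactant `C=[C:5]1C[CH:1]1[CH:2]=[C:6]=O`, the three-membered ring consists of C1, C5 and one unlabelled methylene carbon, which links C1 to C5 and bears two hydrogens. C5 bears no hydrogen and holds an exocyclic methylene group through a carbon-carbon double bond; that double bond is drawn the same on both sides of the reaction. C1 bears one hydrogen and is singly bonded to C2, the hydrogen-bearing end of the ketene group. C2 is doubly bonded to C6, and C6 bears no hydrogen and is doubly bonded to the oxygen.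

Two bonds form and one breaks. C1-C5 breaks, and the three-membered ring of the reactant is lost. C1-C6 forms, joining the ring carbon to the carbon that bears the oxygen. C5-C2 forms, joining the alkene carbon to the hydrogen-bearing carbon of the ketene group. C2-C6 drops to a single bond. At the saddle point the reacting atoms form a ring of four atoms.

The product `C=[C:5]1C[CH:1]2[C:6](=O)[CH:2]12` is a fused bicycle. A new three-membered ring of C1, C2 and C6 is a cyclopropanone, with its carbonyl group at C6. A new four-membered ring of C1, C2, C5 and the methylene carbon shares the link between C1 and C2 with it. C1 and C2 each bear one hydrogen, and C5 bears the exocyclic methylene group.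

Electronic energies in the gas phase, barriers from the minimum at the reactant end of the path; both levels on geometries from B3LYP-D3(BJ)/def2-SVP. 67.3 kcal/mol at B3LYP/def2-SVP, 66.8 kcal/mol at B3LYP-D3(BJ)/def2-SVP: this step's barrier moves by -0.5 kcal/mol between the two. Eight of ten of the 256 steps of its class computed alike show a move between -1.8 kcal/mol and +0.2 kcal/mol, with a median of -0.5 kcal/mol: this step lies inside that span. A small median move, -0.5 kcal/mol: what counts on a next step of this class computed alike is the allowance, 1.3 kcal/mol around the barrier at B3LYP/def2-SVP with the median added: it held in eight of ten or more of these steps. On this step itself 67.3 kcal/mol with the median added gives 66.8 kcal/mol, 0.0 kcal/mol from the 66.8 kcal/mol at B3LYP-D3(BJ)/def2-SVP: within that allowance; without the median added the miss is 0.5 kcal/mol; this step is one of the 256 steps counted.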